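`N#C[C:6]1=[CH:2][CH:7]=[CH:4]C1.O=[N+]([O-])[C:5]#[C:9]C(F)(F)F`

One position changes in this series: the group on C6 of the five-membered ring. Four groups are tried there: cyano, methyl, chloro and ethyl. The cyano member, drawn with its labels, is `N#C[C:6]1=[CH:2][CH:7]=[CH:4]C1.O=[N+]([O-])[C:5]#[C:9]C(F)(F)F>>N#C[C@:6]12C[C@H:4]([CH:7]=[CH:2]1)[C:5]([N+](=O)[O-])=[C:9]2C(F)(F)F`. The partner stays the same throughout, `O=[N+]([O-])[C:5]#[C:9]C(F)(F)F`, a carbon-carbon triple bond with a nitro group on C5 and a trifluoromethyl group on C9.

Every member reads the same way on the page. The diene runs C6, C2, C7, C4, with double bonds between C6 and C2 and between C7 and C4. Two bonds form, C6-C9 and C4-C5, and the reacting atoms make a ring of six atoms at the transition state: C6, C2, C7, C4, C5 and C9. In the drawn product, C6-C2 drops to a single bond, C7-C4 drops to a single bond, and C2-C7 rises to a double bond. A double bond remains between C5 and C9. The ring carbon with two hydrogens ends up as a one-carbon bridge between C6 and C4.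

The group that varies sits directly on a reacting atom. C6 is one end of the diene, and it takes the new bond to C9, the carbon with the trifluoromethyl group. C4, the other end, carries a hydrogen in all four members. As drawn, the groups fall into three kinds. Methyl and ethyl join C6 through a saturated carbon chain, one and two carbons long. Cyano also joins through carbon, but that carbon is triple bonded to nitrogen. Chloro puts a chlorine atom straight on C6.

How high is the barrier for each group, and what changes along with it? Here the level is ωB97M-V/def2-TZVP//B3LYP-D3(BJ)/def2-SVP in the gas phase, energies are told in electronic energy and a barrier is measured from the separated molecules, save where something else is named. The four members line up like this, in rising order of the barrier in electronic energy above the separated molecules at ωB97M-V/def2-TZVP//B3LYP-D3(BJ)/def2-SVP in the gas phase: the methyl member, 2.4 kcal/mol, and the ethyl member, 2.5 kcal/mol, about the same; the chloro member, 5.6 kcal/mol; the cyano member, 8.7 kcal/mol.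

Now the reaction energies. The calculation arranges the whole step, in rising order of the reaction energy in electronic energy between the separate, relaxed molecules of the two sides at ωB97M-V/def2-TZVP//B3LYP-D3(BJ)/def2-SVP in the gas phase: the ethyl member, -58.8 kcal/mol, and the methyl member, -58.8 kcal/mol, about the same; the chloro member, -56.3 kcal/mol; the cyano member, -51.2 kcal/mol. Does the reaction energy go along with the barrier here?

Among the four members, in every pair that differs in both, the lower barrier in electronic energy above the separated molecules at ωB97M-V/def2-TZVP//B3LYP-D3(BJ)/def2-SVP in the gas phase goes with the lower reaction energy between the separate, relaxed molecules of the two sides.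

Now the transition state itself. The bond orders are of Wiberg's kind, in the IAO basis, at B3LYP-D3(BJ)/def2-SVP. How far have the two new bonds come? C6-C9 stands at 24% of its change in bond order at the transition state of the cyano member, and C4-C5 stands at 30% of its change in bond order. With the methyl group in place, C6-C9 stands at 21% of its change in bond order at the transition state of the methyl member, and C4-C5 stands at 25% of its change in bond order. The transition state is early in all four members.

The distances come next. C4-C5 at the transition state of the cyano member, 2.20 Å, is shorter than C6-C9, 2.42 Å. C6-C9 at the transition state of the methyl member, 2.46 Å, is longer than C4-C5, 2.27 Å. Across the series, in rising order of the length of C4-C5 at the transition state: the cyano member, 2.20 Å, and the chloro member, 2.22 Å, about the same; the methyl member, 2.27 Å, and the ethyl member, 2.28 Å, about the same. And the C4-C5 distance at the transition state, does it go along with the barrier?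

Among the four members, in every pair that differs in both, the lower barrier in electronic energy above the separated molecules at ωB97M-V/def2-TZVP//B3LYP-D3(BJ)/def2-SVP in the gas phase goes with the longer C4-C5 distance at the transition state; in one further pair the barrier differs though that distance does not.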